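Look at which groups sit beside the reacting atoms in this reaction: `COC(=O)[c:2]1c(=O)o[cH:5][cH:6][cH:9]1.CO/[CH:7]=[CH:1]/C>>COC(=O)[C@@:2]12C(=O)O[C@@H:5]([CH:6]=[CH:9]1)[C@H:1](C)[C@H:7]2OC`. C2 carries the ester group and is bonded to the ring carbonyl carbon. C5 is bonded to the ring oxygen. On the other molecule, C7 carries the methoxy group and C1 carries the methyl group.

As drawn, from left to right, this step is a Diels-Alder reaction of a 2-pyrone with an alkene.

Which bonds does that change? Two bonds form, C2-C7 and C5-C1. C7-C1 drops to a single bond, C2-C9 and C6-C5 drop to single bonds as well, and C9-C6 rises to a double bond.

What would you expect from the structures alone? The forecaster reasoned that the ring must pay to give up its delocalization and to bend. It reasoned that the methoxy donor and the ester and lactone acceptors should match strongly and lower that cost. The forecaster argued that two sigma bonds replacing two pi bonds should release a good deal of energy. It expected the bridged bicyclic lactone and the lost delocalization to claw back part of that gain. The net reaction should still run clearly downhill.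

Now to the calculation. How high is the saddle point? One convention comes first: barriers are counted from the separated molecules; unless something else is named they are given in electronic energy, in the gas phase, at ωB97M-V/def2-TZVP//B3LYP-D3(BJ)/def2-SVP. For this step the calculation gives a 15.2 kcal/mol barrier in electronic energy above the separated molecules at ωB97M-V/def2-TZVP//B3LYP-D3(BJ)/def2-SVP in the gas phase. The blind forecast of 20.0 kcal/mol for the barrier in electronic energy above the separated molecules at ωB97M-V/def2-TZVP//B3LYP-D3(BJ)/def2-SVP in the gas phase was 4.8 kcal/mol too high.

The bare electronic number is the first rung of a ladder, and you can climb it rung by rung. The next rung is a 16.4 kcal/mol barrier in electronic energy with zero-point energy above the separated molecules at ωB97M-V/def2-TZVP//B3LYP-D3(BJ)/def2-SVP in the gas phase. The enthalpy of activation is the heat content of the saddle point minus that of the starting molecules, with vibrations and thermal motion counted in. On this rung you find a 15.9 kcal/mol barrier in enthalpy above the separated molecules at ωB97M-V/def2-TZVP//B3LYP-D3(BJ)/def2-SVP in the gas phase. Free energy comes next, with a 29.8 kcal/mol barrier in free energy (harmonic, 1 atm) above the separated molecules at ωB97M-V/def2-TZVP//B3LYP-D3(BJ)/def2-SVP in the gas phase. And the treatment of the low modes? Here you read a 30.5 kcal/mol barrier in free energy (low modes after Grimme, 1 atm) above the separated molecules at ωB97M-V/def2-TZVP//B3LYP-D3(BJ)/def2-SVP in the gas phase. The standard state closes the ladder, with a 27.9 kcal/mol barrier in free energy (harmonic, 1 M) above the separated molecules at ωB97M-V/def2-TZVP//B3LYP-D3(BJ)/def2-SVP in the gas phase and a 28.6 kcal/mol barrier in free energy (low modes after Grimme, 1 M) above the separated molecules at ωB97M-V/def2-TZVP//B3LYP-D3(BJ)/def2-SVP in the gas phase.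

From where do you count? Everything so far starts at the separated molecules. The two partners also form a complex at the reactant end of the path, and that minimum is a starting point of its own. From there the climb comes out as a 21.4 kcal/mol barrier in electronic energy above the complex of the two partners at ωB97M-V/def2-TZVP//B3LYP-D3(BJ)/def2-SVP in the gas phase. Beside it stands a 23.7 kcal/mol barrier in free energy (low modes after Grimme, 1 M) above the complex of the two partners at ωB97M-V/def2-TZVP//B3LYP-D3(BJ)/def2-SVP in the gas phase.

And how far apart do the two zeros lie? Counted from the complex of the two partners the barrier in electronic energy at B3LYP-D3(BJ)/def2-SVP in the gas phase is 8.6 kcal/mol higher than counted from the separated molecules. Keep basis-set superposition in mind: with a double-zeta basis, partners that sit close use each other's basis functions, so the complex and the saddle point both come out a few kcal/mol too low relative to the separated molecules.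

Where does the step lead?

The step has a reaction energy of -22.6 kcal/mol in electronic energy between the minima at the two ends of the path at ωB97M-V/def2-TZVP//B3LYP-D3(BJ)/def2-SVP in the gas phase. The path also shows a reaction energy of -14.0 kcal/mol in electronic energy between the minima at the two ends of the path at B3LYP-D3(BJ)/def2-SVP in the gas phase. The two sides give a reaction energy of -28.8 kcal/mol in electronic energy between the separate, relaxed molecules of the two sides at ωB97M-V/def2-TZVP//B3LYP-D3(BJ)/def2-SVP in the gas phase. The blind forecast of -19.0 kcal/mol for the reaction energy in electronic energy between the separate, relaxed molecules of the two sides at ωB97M-V/def2-TZVP//B3LYP-D3(BJ)/def2-SVP in the gas phase was 9.8 kcal/mol too high.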